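In `C[N-:4][N+:3]#[C:6]c1ccc([N+](=O)[O-])cc1.[CH:5]#[CH:9]>>C[n:4]1[n:3][c:6](-c2ccc([N+](=O)[O-])cc2)[cH:5][cH:9]1` the bonds that have to be made are C6-C5 and N4-C9, and no bond has to be broken outright. The step drawn here, read from left to right, is a 1,3-dipolar cycloaddition of a nitrile imine to an alkyne. The left-hand molecule holds a chain of three heavy atoms, N4, N3 and C6, and each end of that chain is substituted. N4 carries a methyl group and the formal negative charge of the drawing. N3, in the middle, carries the formal positive charge and has no substituent of its own; it is joined to N4 by a single bond and to C6 by a triple bond. C6 carries a benzene ring, and that ring has a nitro group on the carbon opposite the point of attachment. The other molecule is ethyne, in which C5 and C9 share a triple bond and each carries one hydrogen atom. The labels pair the ends of the two molecules: C6 meets C5, and N4 meets C9. N3 takes part in neither new bond. Besides the two new bonds, two drawn triple bonds change: C6-N3 and C5-C9 are triple in the reactants and ring bonds in the product. The formal charges on N4 and N3 are gone from the product as drawn. What is new there is a five-membered ring of N4, N3, C6, C5 and C9, closed by C6-C5 and N4-C9. In it N4 bears the methyl group, C6 bears the nitro-substituted benzene ring, and C5 and C9 bear one hydrogen atom each. Counted from the separated molecules: electronic energies, gas phase, geometries from B3LYP-D3(BJ)/def2-SVP throughout. +1.7 kcal/mol: by so much this step's barrier moves from B3LYP-D3(BJ)/def2-SVP, 3.6 kcal/mol, to B3LYP-D3(BJ)/def2-TZVP, 5.3 kcal/mol. That move has a median of +2.5 kcal/mol in its class (103 steps computed alike) and runs from +2.0 kcal/mol to +3.6 kcal/mol in eight of ten: this step lies under the lower end of that span. In eight of ten or more of these steps the class's median, added to the barrier at B3LYP-D3(BJ)/def2-SVP, gave the barrier at B3LYP-D3(BJ)/def2-TZVP to within 1.1 kcal/mol: on a next step of the class computed alike allow for that much. Tried on this step: 6.1 kcal/mol expected, 5.3 kcal/mol found at B3LYP-D3(BJ)/def2-TZVP: off by 0.8 kcal/mol, inside the allowance.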